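`C[C:2]([O:1][CH2:8][CH:9]=[CH2:6])=[S:3]>>C[C:2](=[O:1])[S:3][CH2:6][CH:9]=[CH2:8]`

`c1ccc([C:2]([O:1][CH2:8][CH:9]=[CH2:6])=[S:3])cc1>>c1ccc([C:2](=[O:1])[S:3][CH2:6][CH:9]=[CH2:8])cc1`

The two reactions drawn here belong to one class: read from left to right, each is a [3,3] rearrangement of an O-allylic thiono compound to the S-allylic thiolo compound, drawn as one step.

Both reactions use the same six atoms: O1, C2, S3 and the allyl carbons C8, C9 and C6. In each starting material, C2 carries a double bond to S3 and a single bond to O1. O1 holds the allyl chain through its methylene carbon C8, C8 is joined to C9, and C9 is double-bonded to the end carbon C6. The methyl member starts from O-allyl thioacetate, the phenyl member from O-allyl thiobenzoate. In both, S3-C6 forms and O1-C8 breaks, and the reacting atoms form a ring of six atoms. Around that ring, C2-O1 rises to a double bond and S3-C2 drops to a single bond, while C8-C9 rises to a double bond and C9-C6 drops to a single bond. The one change is the group on C2: a methyl group in the methyl member, a phenyl ring in the phenyl member. C2 is neither end of the bond that forms nor of the bond that breaks; it is the neighbour of O1 and S3, the atoms that carry those bonds. The products are S-allyl thioacetate for the methyl member and S-allyl thiobenzoate for the phenyl member, with the allyl chain on sulfur and C8 as its end carbon.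

The kind of energy and the level stay the same throughout: electronic energy, at B3LYP-D3(BJ)/def2-SVP; one set of geometries, from the gas phase, serves both media; the two barriers have the same kind of zero: the reactant at its lowest located minimum; at 1.0 kcal/mol or less a gap counts as too close to call.

In the gas phase the calculation gives 30.4 kcal/mol for the methyl member and 28.3 kcal/mol for the phenyl member: the two lie 2.1 kcal/mol apart, and the phenyl member has the lower barrier.

In a conductor-like polarizable continuum model of toluene one finds a barrier of 29.0 kcal/mol for the methyl member and of 27.1 kcal/mol for the phenyl member, a gap of 1.9 kcal/mol with the phenyl member as the lower.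

With the change of medium the methyl member's barrier moves by -1.4 kcal/mol and the phenyl member's by -1.2 kcal/mol; with its sign, as the phenyl member's barrier less the methyl member's, the gap reads -2.1 kcal/mol and then -1.9 kcal/mol: a move of 0.2 kcal/mol.

Across 155 counted pairs of 135 reactions in this class, barriers move by 0.9 kcal/mol in the median, gaps by 0.3 kcal/mol, each taken without its sign; in eight of ten pairs the gap moves by 0.7 kcal/mol at most; taken over the 83 pairs whose gap is called in the gas phase: the same order in the conductor-like model of toluene in 76, the other order in none, too close to call in 7; this pair is among those counted.

As for a further pair of this class, the gap in the gas phase carries over to the conductor-like model of toluene as it is, within 0.7 kcal/mol in eight cases of ten; a barrier by itself moves by 0.9 kcal/mol in the median, at least twice as far as a gap (0.3 kcal/mol); none of these numbers says how accurate the continuum model is.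

The gap of this pair moves by 0.2 kcal/mol, which lies within the 0.7 kcal/mol that covers eight cases of ten; the phenyl member has the lower barrier in the gas phase and in the conductor-like model of toluene alike: the order holds.

How often such an estimate holds was counted on some computed cases of the class; for further cases it may hold less often.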